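`O=[C:5]1[O:7][C@@H:9]2[CH:3]=[CH:10][C@@:8]1(C(F)(F)F)[C:4](C(F)(F)F)=[CH:6]2>>O=[C:5]=[O:7].FC(F)(F)[c:8]1[cH:10][cH:3][cH:9][cH:6][c:4]1C(F)(F)F`

`O=[C:5]1[O:7][C@H:9]2[CH:3]=[CH:10][C@:8]1(C(F)(F)F)[C:4](C1CC1)=[CH:6]2>>O=[C:5]=[O:7].FC(F)(F)[c:8]1[cH:10][cH:3][cH:9][cH:6][c:4]1C1CC1`

The two reactions shown share their class: either one, taken from left to right as drawn, is a retro-Diels-Alder loss of carbon dioxide from the bicyclic adduct of a 2-pyrone and an alkyne.

The single change between the two structures is the group on C4: the trifluoromethyl member carries a trifluoromethyl group there, the cyclopropyl member a cyclopropyl group. On the left-hand side of each reaction stands one bicyclic molecule, in which three two-atom bridges join the bridgehead atoms C8 and C9: C5 and O7 form the lactone bridge, C10 and C3 one alkene bridge, and C4 and C6 the other. On the right-hand side stand two molecules: carbon dioxide, which holds C5 and O7, and a benzene ring made up of C8, C10, C3, C9, C6 and C4.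

The same bonds change in both reactions. C8-C5 and C9-O7 break, and O7-C5 rises to a double bond. C10-C3 and C4-C6, drawn double on the left-hand side, are bonds of the benzene ring on the right-hand side, where C8-C10, C8-C4, C3-C9 and C9-C6 gain double-bond character.

The changed group sits on C4 on both sides. On the left-hand side, C4 is an atom of the double bond C4-C6 and stands next to C8, which loses its bond to C5. Two bonds separate C4 from C5 and from C9. On the right-hand side, the group is a substituent of the benzene ring, on the ring atom next to C8.

Gas phase and electronic energy are common to the four reaction energies; either member's reaction energy is a difference between the separate, relaxed molecules of the two sides: right-hand side less left-hand side; the same structures, those optimised at B3LYP-D3(BJ)/def2-SVP, are used at both levels; a difference of 1.0 kcal/mol or less is too close to call; above that, the lower reaction energy is the more negative or less positive one.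

At M06-2X/def2-TZVP the reaction energy of the trifluoromethyl member is -49.8 kcal/mol and that of the cyclopropyl member -46.7 kcal/mol; the difference comes to 3.1 kcal/mol, and the lower value belongs to the trifluoromethyl member.

At ωB97M-V/def2-TZVP the trifluoromethyl member shows a reaction energy of -47.0 kcal/mol, the cyclopropyl member one of -44.3 kcal/mol: the trifluoromethyl member is lower in reaction energy by 2.7 kcal/mol.

Run the cyclopropyl member's reaction forwards and the trifluoromethyl member's backwards, on paper: the energy of that exchange is the cyclopropyl member's reaction energy less the trifluoromethyl member's.

As the level changes, the trifluoromethyl member's reaction energy shifts by +2.8 kcal/mol, the cyclopropyl member's by +2.4 kcal/mol; the difference was +3.1 kcal/mol and becomes +2.7 kcal/mol: a change of 0.4 kcal/mol.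

For this class the count runs over 326 pairs, which draw on 245 reactions: a reaction energy shifts by 2.7 kcal/mol in the median, a difference by 0.2 kcal/mol (sizes only); eight in ten differences change by 0.3 kcal/mol at most; 242 pairs can be ranked at M06-2X/def2-TZVP, and at ωB97M-V/def2-TZVP the ranking is unchanged in 228, reversed in none and lost, as too close, in 14; that count includes this pair.

On a further pair from this class, carry the difference at M06-2X/def2-TZVP over unchanged; eight times out of ten the difference at ωB97M-V/def2-TZVP lies within 0.3 kcal/mol of that; in 228 of the 242 ranked pairs the lower member stays the same; the 0.2 kcal/mol of a difference compares with 2.7 kcal/mol for a reaction energy on its own: at least double; the 0.3 kcal/mol reflects how the differences scatter, not how accurate either level is.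

In this pair the difference changes by 0.4 kcal/mol, outside the rule's 0.3 kcal/mol; the trifluoromethyl member stays the lower member, at M06-2X/def2-TZVP and at ωB97M-V/def2-TZVP.

How often such an estimate holds was counted on some computed cases of the class; for further cases it may hold less often.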